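Let me read the drawing. The cyclobutyl member is `C1CC([n:1]2[n:9][n:6][cH:5][n:3]2)C1`. Its ring has five atoms, four nitrogens and one carbon. The cyclobutyl group sits on N1. The difluoromethyl member is `FC(F)[n:1]1[n:3][cH:5][n:6][n:9]1`. It has the same ring, with a difluoromethyl group on N1. That is the whole difference. The step as drawn is `C1CC([n:1]2[n:9][n:6][cH:5][n:3]2)C1>>C1CC([N-:1][N+:3]#[CH:5])C1.[N:6]#[N:9]`. Two bonds break, C5-N6 and N1-N9. N6 and N9 leave as `N#N`. What stays behind is `[CH:5]#[N+:3][N-:1]C1CCC1` for cyclobutyl and `[CH:5]#[N+:3][N-:1]C(F)F` for difluoromethyl. I note the position: the change sits directly on N1, one end of a breaking bond.

What should that group do? The forecaster reasoned that N1 would become a terminal nitrogen with a localized negative charge. It argued that a group able to accept electron density from N1 should stabilize the transition state. The forecaster expected the two fluorines to pull charge inductively. It thought a plain alkyl group like cyclobutyl would do nothing for that charge. The forecaster also reasoned that the fluorines would drain density from the ring and weaken N1-N9. The forecaster expected the difluoromethyl member to have the lower barrier and guessed the size of the gap as well.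

The setting, unless another is named: electronic energy, ωB97M-V/def2-TZVP//B3LYP-D3(BJ)/def2-SVP, the gas phase, with a barrier measured from the reactant at its lowest located minimum. The blind forecast that the difluoromethyl member would have the lower barrier holds: the barrier in electronic energy above the reactant at its lowest located minimum at ωB97M-V/def2-TZVP//B3LYP-D3(BJ)/def2-SVP in the gas phase for the cyclobutyl member, 53.0 kcal/mol, is higher than that for the difluoromethyl member, 43.4 kcal/mol. As to the size of the gap, the blind forecast of 3.0 kcal/mol for the gap by which the difluoromethyl member would lie below the other, both barriers taken in electronic energy above the reactant at its lowest located minimum at ωB97M-V/def2-TZVP//B3LYP-D3(BJ)/def2-SVP in the gas phase, came out 6.6 kcal/mol too small.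

I fix the effect of the change as one number. The barrier in electronic energy above the reactant at its lowest located minimum at ωB97M-V/def2-TZVP//B3LYP-D3(BJ)/def2-SVP in the gas phase of the cyclobutyl member lies 9.6 kcal/mol above that of the difluoromethyl member. One more look at the same pair of barriers. The barrier in electronic energy above the reactant at its lowest located minimum at B3LYP-D3(BJ)/def2-SVP in the gas phase for the difluoromethyl member, 37.8 kcal/mol, is lower than that for the cyclobutyl member, 46.0 kcal/mol.

Now the two saddle points, bond by bond. I take the bond at the changed atom. The optimised structures show N1-N9 measuring 2.25 Å at the transition state of the difluoromethyl member, against N1-N9 measuring 2.22 Å at the transition state of the cyclobutyl member. The other breaking bond sits away from the group. Here the calculation has C5-N6 measuring 1.77 Å at the transition state of the difluoromethyl member, against C5-N6 measuring 1.80 Å at the transition state of the cyclobutyl member.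

How far along the path does each saddle point stand? The transition state is late in both members. And where does the step end? The reaction energy in electronic energy between the separate, relaxed molecules of the two sides at ωB97M-V/def2-TZVP//B3LYP-D3(BJ)/def2-SVP in the gas phase for the difluoromethyl member, 16.3 kcal/mol, is lower than that for the cyclobutyl member, 27.1 kcal/mol.

Now the charges on the reacting atoms. Bond orders are Wiberg bond orders in the IAO basis and charges are IAO charges, at B3LYP-D3(BJ)/def2-SVP. I start at the changed atom, where the charge on N1 at the transition state of the cyclobutyl member, -0.18 e, is more positive than that at the transition state of the difluoromethyl member, -0.25 e. At its partner in the breaking bond, the charge on N9 at the transition state of the cyclobutyl member, -0.04 e, is more negative than that at the transition state of the difluoromethyl member, -0.01 e. On the carbon of the other breaking bond, the charge on C5 at the transition state of the difluoromethyl member, -0.04 e, is more positive than that at the transition state of the cyclobutyl member, -0.09 e.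

Does the charge on C5 at the transition state go with the barrier here?

In this pair the lower barrier in electronic energy above the reactant at its lowest located minimum at ωB97M-V/def2-TZVP//B3LYP-D3(BJ)/def2-SVP in the gas phase goes with the less negative charge on C5 at the transition state.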